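Put yourself where the forecaster stood. It could see the structures and the list of bonds that change, and it could see no number from any calculation. Here is the reaction as drawn: `COC(OC)[C:3]1=[C:4](F)[C:1](=[O:6])[C:2](=[O:7])[O:10]1>>COC(OC)[C:3]([C:4](F)=[C:1]=[O:6])=[O:10].[C-:2]#[O+:7]`. The step drawn here, read from left to right, is a loss of carbon monoxide from a furan-2,3-dione to an alpha-oxoketene.

Read the left side with me. The reactant is a five-membered ring. Going round it, you meet C3, C4, C1, C2 and O10, and O10 closes the ring back to C3. C3 carries a carbon with two methoxy groups, and C4 carries the fluorine. C3 and C4 share the ring double bond. C1 and C2 are neighbouring carbonyl carbons, with O6 on C1 and O7 on C2.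

What must happen? Two bonds break, O10-C2 and C2-C1, and C2 leaves with O7 as carbon monoxide. In the four ring atoms left behind, C4-C3 drops to a single bond. C1-C4 rises to a double bond, and so does O10-C3. In the departing carbon monoxide, C2-O7 rises to a triple bond.

What would you make of that from the drawing alone? The forecaster pictured a cyclic shift of electrons around the ring. It reasoned that the fluorine and the carbon with the methoxy groups would stabilise the conjugated product, but this is probably mistaken at least for the fluorine, which tends to destabilise a ketene that carries it. The forecaster argued that carbon monoxide should be a very stable fragment to lose. The forecaster concluded that these helps should bring the barrier within reach. At the saddle point, C2-C1 was expected to be further along in breaking than O10-C2. It reasoned that the lactone carbon-oxygen bond should be the stiffer one. It thought the lone pair on O10 would keep some bonding to C2 for longer. The forecaster assumed that the new double bonds would be only partly developed. It concluded that the transition state should be central, roughly midway between reactant and product.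

Now the calculation. What follows is electronic energy at ωB97M-V/def2-TZVP on geometries from B3LYP-D3(BJ)/def2-SVP in the gas phase, with each barrier counted from the minimum at the reactant end of the path, wherever nothing else is named. How high is the climb? One set of structures, the saddle point and the minima on both sides as optimised at B3LYP-D3(BJ)/def2-SVP, gives a barrier in electronic energy above the minimum at the reactant end of the path in the gas phase of 30.2 kcal/mol at B3LYP-D3(BJ)/def2-SVP, 37.7 kcal/mol at PBE0-D3(BJ)/def2-SVP, 35.5 kcal/mol at PBE0-D3(BJ)/def2-TZVP, 31.5 kcal/mol at ωB97X-D/6-311+G(d,p) and 30.2 kcal/mol at ωB97M-V/def2-TZVP. The blind forecast of 33.0 kcal/mol for the barrier in electronic energy above the minimum at the reactant end of the path at ωB97M-V/def2-TZVP//B3LYP-D3(BJ)/def2-SVP in the gas phase proved 2.8 kcal/mol too high. The whole step comes with a 17.9 kcal/mol reaction energy between the minima at the two ends of the path, in electronic energy at ωB97M-V/def2-TZVP//B3LYP-D3(BJ)/def2-SVP in the gas phase.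

Next, the saddle point itself. The calculation locates it with a single imaginary frequency of 150i cm-1. What moves in that mode? O10-C2 makes up 30% of the stretching of the two breaking bonds in the imaginary mode, and C2-C1 makes up 70% of the stretching of the two breaking bonds in the imaginary mode.

Follow the ring oxygen's bond to C2. The optimised ring has O10-C2 at 1.39 Å at the reactant end of the path, and the saddle point has O10-C2 at 2.20 Å at the transition state. The forecast of 1.80 Å for O10-C2 proved 0.40 Å too short.

Now take the other bond at C2. The path opens with C2-C1 at 1.56 Å at the reactant end of the path, and the saddle point has C2-C1 at 2.14 Å at the transition state. For this carbon-carbon bond, the forecast of 1.95 Å for C2-C1 proved 0.19 Å too short.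

Distances are one measure, and bonding is another. The bond orders are of Wiberg's kind, in the IAO basis and the charges are IAO charges, at B3LYP-D3(BJ)/def2-SVP. The two breaking bonds stand with O10-C2 with a bond order of 0.17 at the transition state and C2-C1 with a bond order of 0.31. What of the other bonds of the ring? The saddle point has O10-C3 with a bond order of 1.66, C1-C4 with a bond order of 1.42 and C4-C3 with a bond order of 1.16. Outside the ring, the two carbon-oxygen links show C2-O7 with a bond order of 2.44 and C1-O6 with a bond order of 1.98.

And the charges? Compare each atom at the two points. C2 goes from a charge of 0.47 e on C2 at the reactant end of the path to a charge of 0.26 e on C2 at the transition state. C1 goes from a charge of 0.27 e on C1 at the reactant end of the path to a charge of 0.40 e on C1 at the transition state. O10 goes from a charge of -0.30 e on O10 at the reactant end of the path to a charge of -0.40 e on O10 at the transition state.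

How far has each breaking bond come? O10-C2 stands at 82% of its change in bond order, and C2-C1 stands at 65% of its change in bond order. At the transition state, C2-C1 is less advanced than O10-C2. The blind forecast that C2-C1 would be further along in breaking does not hold. The two breaking bonds have made 73% of their change in bond order on average at the transition state.

Where, then, does the saddle point stand between the two ends of the path? The blind forecast that the transition state would be central does not hold: the transition state is late.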